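`c1ccc([C:1]([CH:4]=[C:8]=[O:6])=[O:3])cc1.C[C:7]#[CH:10]`

Notes for later. Bonds to make: O3-C7 and C8-C10. The drawing has no bond that breaks outright; everything else is reshuffling among bonds that stay. O3-C1 drops to a single bond, C4-C8 drops to a single bond, and C1-C4 rises to a double bond. C7-C10 is a triple bond in the alkyne and a double bond in the ring. The whole thing as drawn: `c1ccc([C:1]([CH:4]=[C:8]=[O:6])=[O:3])cc1.C[C:7]#[CH:10]>>C[c:7]1[o:3][c:1](-c2ccccc2)[cH:4][c:8](=[O:6])[cH:10]1`

As drawn, from left to right, this step is a [4+2] cycloaddition of an alpha-oxoketene with an alkyne to a 4H-pyran-4-one.

Read the left molecule with care. C1 is the carbonyl carbon that carries the phenyl group, with O3 on it. C4 is the carbon with one hydrogen, sitting between C1 and C8. C8 is the ketene carbon, joined to C4 by one double bond and to O6 by another. The chain O3, C1, C4, C8 therefore has an oxygen at one end and a carbon at the other. In the alkyne, C7 carries the methyl group and C10 carries the hydrogen, and each of these two carbons gets one new bond to an end of that chain. O3 has to find C7 and C8 has to find C10, so the methyl group ends up next to the ring oxygen. Tracing the ring: O3, C1, C4, C8, C10, C7, back to O3. The product is a six-membered ring with one ring oxygen. O6 stays outside the ring as the carbonyl oxygen on C8, and the phenyl group stays on C1.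

Ground rules: unless something else is named, an energy here is an electronic energy at B3LYP-D3(BJ)/def2-SVP in the gas phase, and a barrier is counted from the complex of the two partners. By bond order is meant the Wiberg bond order in the IAO basis.

Where does the transition state lie? The transition state lies at 31% of the stretch of the path in which the bonds change. The atoms to watch there are O3 and C7, then C8 and C10: at 31% of the stretch of the path in which the bonds change the electronic energy at B3LYP-D3(BJ)/def2-SVP in the gas phase is 17.8 kcal/mol above the complex of the two partners, with O3-C7 at 2.34 Å (bond order 0.12), C8-C10 at 1.98 Å (0.39).

How high is the barrier? The calculation gives a barrier of 17.8 kcal/mol in electronic energy above the complex of the two partners at B3LYP-D3(BJ)/def2-SVP in the gas phase. Right beside it stands a barrier of 23.8 kcal/mol in electronic energy above the complex of the two partners at ωB97M-V/def2-TZVP//B3LYP-D3(BJ)/def2-SVP in the gas phase.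

Which of the two new bonds has come further at the transition state? At the transition state, O3-C7 is less advanced than C8-C10. And how far have the bond changes come on average? Judged by how far the bond changes have come at the transition state, 24% on average (under 40% early, over 60% late), the transition state is early; the per cent of the stretch says where it lies on the way, which is another measure.

Do O3-C7 and C8-C10 change together or one after the other? Along the path C8-C10 changes before O3-C7. Where does each get to the middle of its change? C8-C10 reaches half of its change at 40% of the stretch of the path in which the bonds change, and O3-C7 reaches half of its change at 63% of that stretch. The path runs in one stage.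

Back to O3-C7 and C8-C10 once more: at 74% of the stretch of the path in which the bonds change the electronic energy at B3LYP-D3(BJ)/def2-SVP in the gas phase is 9.5 kcal/mol below the complex of the two partners, with O3-C7 at 1.85 Å (bond order 0.68), C8-C10 at 1.55 Å (0.94). At 74% of that stretch the path is not yet at its end: the energy there lies 48.6 kcal/mol above the minimum at the product end of the path. The step comes out at a -58.1 kcal/mol reaction energy in electronic energy between the minima at the two ends of the path at B3LYP-D3(BJ)/def2-SVP in the gas phase.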